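`COc1cccc([C:8]2=[CH:9][C:6](=[O:4])[C:7](=[O:1])[O:5]2)c1>>COc1cccc([C:8]([CH:9]=[C:6]=[O:4])=[O:5])c1.[C-:7]#[O+:1]`

`FC(F)[C:8]1=[CH:9][C:6](=[O:4])[C:7](=[O:1])[O:5]1>>FC(F)[C:8]([CH:9]=[C:6]=[O:4])=[O:5].[C-:7]#[O+:1]`

The two reactions drawn here belong to one class: read from left to right, each is a loss of carbon monoxide from a furan-2,3-dione to an alpha-oxoketene.

The single change between the two structures is the group on C8: the 3-methoxyphenyl member carries a benzene ring there, joined through one ring carbon and bearing a methoxy group at the meta position, and the difluoromethyl member carries one carbon with two fluorine atoms and one hydrogen. Everything else in the drawings is common to both. Each reactant is a five-membered ring. Going round it, O5 is bonded to C7, C7 to C6, C6 to C9, C9 to C8, and C8 back to O5. C7 and C6 are adjacent carbonyl carbons, with O1 on C7 and O4 on C6, and a double bond joins C8 and C9, where C9 carries a hydrogen. In both members O5-C7 breaks and C7-C6 breaks, and no bond forms between atoms that were apart. O5-C8 rises to a double bond, C6-C9 rises to a double bond, and C9-C8 drops to a single bond. C7-O1, double in the reactant, is the triple bond of carbon monoxide in the product. The varied group stands on C8, an atom that is an end of neither breaking bond; C8 is bonded to O5, which is an end of O5-C7. The products are carbon monoxide, made of C7 and O1, and the alpha-oxoketene, in which the varied group stays on the ketone carbon C8, with O5 as its oxygen, and C9 links it to the ketene carbon C6.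

At 1.0 kcal/mol or less a gap counts as too close to call; one set of geometries, from the gas phase, serves both media; the zero of both barriers is the reactant at its lowest located minimum; the kind of energy and the level stay the same throughout: electronic energy, at B3LYP-D3(BJ)/def2-SVP.

The 3-methoxyphenyl member's barrier stands at 28.5 kcal/mol and the difluoromethyl member's at 23.9 kcal/mol in the gas phase; the gap is 4.6 kcal/mol, and the lower barrier is the difluoromethyl member's.

In a conductor-like polarizable continuum model of acetonitrile the calculation gives 31.9 kcal/mol for the 3-methoxyphenyl member and 26.8 kcal/mol for the difluoromethyl member: the difluoromethyl member has the lower barrier, by 5.1 kcal/mol.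

Going from the gas phase to the conductor-like model of acetonitrile, the barrier of the 3-methoxyphenyl member moves by +3.4 kcal/mol, that of the difluoromethyl member by +2.9 kcal/mol; the difluoromethyl member's barrier less the 3-methoxyphenyl member's makes a gap of -4.6 kcal/mol before the change and of -5.1 kcal/mol after, a move of 0.5 kcal/mol.

For the 345 pairs counted in this class, which 238 reactions make up, a barrier's move has a median size of 3.0 kcal/mol, a gap's move one of 0.4 kcal/mol, and eight of ten gaps move by no more than 0.9 kcal/mol; the order that is called in the gas phase, in 196 pairs, stands in the conductor-like model of acetonitrile in 183, is turned round in none and is too close to call in 13; this pair is among those counted.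

Turning to a further pair of the class, what the gap is in the gas phase serves as the estimate in the conductor-like model of acetonitrile, and eight of ten stay within 0.9 kcal/mol of that; against a gap's 0.4 kcal/mol, a barrier's own median move is 3.0 kcal/mol: twice as much or more; how true the continuum model is lies outside these numbers.

Worked on this pair: a move of 0.5 kcal/mol, within the allowance of 0.9 kcal/mol; the difluoromethyl member has the lower barrier in the gas phase and in the conductor-like model of acetonitrile alike: the order holds.

How often such an estimate holds was counted on some computed cases of the class; for further cases it may hold less often.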